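The question: for the step `COC(=O)[N-:8][N+:5](C)=[CH2:9].CO[C:3](C)=[CH2:1]>>COC(=O)[N:8]1[N:5](C)[CH2:9][CH2:1][C@:3]1(C)OC`, how high is the barrier, how long are the two forming bonds at the transition state, and what is the look of that transition state?

At first sight the forecaster thought that the methylene carbon C9 would be the electrophilic end of the left-hand molecule and that the terminal carbon C1 would carry the nucleophilic density of the right-hand one. As drawn, from left to right, this step is a 1,3-dipolar cycloaddition of an azomethine imine to an alkene. To fix the names, partner A is `[CH2:9]=[N+:5](C)[N-:8]C(=O)OC`, which bears N5, N8 and C9, and partner B is `[CH2:1]=[C:3](C)OC`, which bears C1 and C3. In partner A, N8 bears the ester group and N5 bears a methyl group. In partner B, C3 bears a methyl group and a methoxy group, while C1 is a bare methylene end. C9-C1 and N8-C3 form as new bonds. C9-N5 drops to a single bond and C1-C3 drops to a single bond. The product holds a five-membered ring.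

The forecaster reasoned that partner B would push electron density into C9 of partner A. It expected C9-C1 to be well advanced at the transition state and expected that distance to be the shorter of the two. It reasoned that N8-C3 would lag well behind because C3 would carry a developing positive charge that the methoxy oxygen would stabilize. The forecaster judged that little of the new bonding would be in place overall and that the transition state would lie early on the coordinate. The forecaster assumed that the ester group on N8 would activate partner A and that the donating alkene of partner B would add to that effect. It expected this polar character to lower the barrier considerably. It expected dispersion between the two partners to help further. The forecaster guessed a figure for the barrier and for each of the two distances.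

Now the calculation, item by item, with the geometry at its head. The calculation locates a saddle point with a single imaginary frequency of 280i cm-1, and along the path the bonds change in one stage. The optimised structure has C9-C1 at 2.22 Å at the transition state. The forecast of 2.12 Å for C9-C1 was 0.10 Å too short, which counts as a hit. The nitrogen end of the new ring shows N8-C3 at 2.51 Å. The forecast of 2.55 Å for N8-C3 was 0.04 Å too long, which counts as a hit. Closure of the ring brings C9-C1 at 1.54 Å at the product end of the path and N8-C3 at 1.48 Å.

The next matter is the bonding itself. Charges are IAO charges and bond orders are Wiberg bond orders in the IAO basis, at B3LYP-D3(BJ)/def2-SVP. The saddle point carries a bond order of 0.35 for C9-C1 at the transition state and a bond order of 0.15 for N8-C3. The two bonds drawn double in the reactants stand at a bond order of 1.43 for C9-N5 and a bond order of 1.50 for C1-C3. On average the two forming bonds stand at 25% of their change in bond order. The step has a synchronicity of 0.61 at the transition state. C9-C1 is further along than N8-C3 at the transition state, and C9-C1 makes up 86% of the stretching of the two forming bonds in the imaginary mode. The blind forecast that the transition state would be early holds: this is an early transition state.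

Now the frontier orbitals. Across the two partners, the gap from the HOMO of partner B to the LUMO of partner A at B3LYP-D3(BJ)/def2-SVP, 4.3 eV, is smaller than the gap from the HOMO of partner A to the LUMO of partner B at B3LYP-D3(BJ)/def2-SVP, 6.9 eV.

Energies come at the end of the answer. Unless something else is named, an energy here is an electronic energy at B3LYP-D3(BJ)/def2-TZVP on geometries from B3LYP-D3(BJ)/def2-SVP in the gas phase and a barrier is counted from the separated molecules. Reaching the saddle-point shape has its price: the electronic distortion energy of partner A at B3LYP-D3(BJ)/def2-SVP in the gas phase, 14.1 kcal/mol, is larger than that of partner B, 10.4 kcal/mol. Against that price stands an electronic interaction energy of -23.5 kcal/mol between the two distorted partners at the transition state at B3LYP-D3(BJ)/def2-SVP in the gas phase. For the whole step the calculation has a reaction energy that comes to -37.5 kcal/mol in electronic energy between the separate, relaxed molecules of the two sides at B3LYP-D3(BJ)/def2-TZVP//B3LYP-D3(BJ)/def2-SVP in the gas phase.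

The last item is the height of the barrier. Level after level on the same structures (the saddle point and the minima on both sides, from B3LYP-D3(BJ)/def2-SVP), the barrier in electronic energy above the separated molecules in the gas phase reads 10.3 kcal/mol at B3LYP/6-31G(d), 5.8 kcal/mol at M06-2X/6-311+G(d,p), 8.5 kcal/mol at M06-2X/def2-TZVP and 6.5 kcal/mol at B3LYP-D3(BJ)/def2-TZVP. The blind forecast of 10.0 kcal/mol for the barrier in electronic energy above the separated molecules at B3LYP-D3(BJ)/def2-TZVP//B3LYP-D3(BJ)/def2-SVP in the gas phase was 3.5 kcal/mol too high. This step's reaction energy is better taken from ωB97M-V/def2-TZVP, which on the same geometries gives -49.5 kcal/mol.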